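Notes to self, starting at the reactant end, where every bond is still as drawn. The reactant is `C=[C:5](O[CH:7]=[O:9])[CH:8]=O`. C5 is the substituted carbon of a terminal alkene. It carries two things: the aldehyde carbon C8, and an oxygen that leads on to the formate carbon C7, whose carbonyl oxygen is O9. The product is `C=[C:5]1O[CH:7]1[O:9][CH:8]=O`. There C5 and C7 are bonded to each other and still share the bridging oxygen, so the drawn product holds a ring of three atoms with the methylene group still outside it. The formyl carbon C8 now hangs on O9.

Bookkeeping from the drawings. C5-C7 forms. C8-O9 forms. C5-C8 breaks. C7-O9 drops to a single bond. The reacting atoms C5, C7, O9 and C8 make a ring of four atoms at the transition state, and the formyl group is handed across that ring from carbon to oxygen.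

Questions to carry along the path. Where do the atoms stand, and what is the energy, at a point near the start of the stretch in which the bonds change? Do the new bond at C5 and the old bond at C5 change one after the other or as a pair? Where does the transition state lie? How high is the barrier?

Two conventions are needed for the numbers. On energies: unless something else is named, an energy here is an electronic energy at B3LYP-D3(BJ)/def2-SVP in the gas phase, and a barrier is counted from the minimum at the reactant end of the path. On the electronic bookkeeping: the charges are IAO charges and the bond orders are of Wiberg's kind, in the IAO basis.

The thing to look at near the start is the pair of distances across the ring, C5 to C7 and C8 to O9, next to the bond that still holds the formyl group on C5. In the calculation, 3% into the stretch of the path in which the bonds change, the electronic energy at B3LYP-D3(BJ)/def2-SVP in the gas phase stands at 26.1 kcal/mol above the minimum at the reactant end of the path; C5-C7 is 2.16 Å long (bond order 0.02), C8-O9 is 2.28 Å long (0.06), C5-C8 is 1.53 Å long (0.94).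

Next, the sequence at C5, the atom that swaps one carbon partner for another. The computed path shows that along the path C5-C7 and C5-C8 change together. Each of these has its own midpoint: C5-C7 is half changed at 55% of the stretch of the path in which the bonds change, and C5-C8 is half changed at 55% of that stretch. For the bond to oxygen, C8-O9 is half changed at 60% of that stretch.

Now the location of the top. According to the calculation, the transition state lies at 58% of that stretch.

Beyond the top, the same three contacts are worth checking again, this time asking what is left of the link between C5 and the formyl carbon. On the product side, 75% into the stretch of the path in which the bonds change, the electronic energy at B3LYP-D3(BJ)/def2-SVP in the gas phase stands at 71.3 kcal/mol above the minimum at the reactant end of the path; C5-C7 is 1.52 Å long (bond order 0.86), C8-O9 is 1.61 Å long (0.72), C5-C8 is 2.09 Å long (0.17).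

Last, the height of the climb. The path's own level gives a barrier of 86.3 kcal/mol in electronic energy above the minimum at the reactant end of the path at B3LYP-D3(BJ)/def2-SVP in the gas phase. The single point on the same geometries yields a barrier of 86.2 kcal/mol in electronic energy above the minimum at the reactant end of the path at ωB97M-V/def2-TZVP//B3LYP-D3(BJ)/def2-SVP in the gas phase.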